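`[CH2:1]=[N+:4]=[N-:7].COC[C:3](C)=[CH2:5]>>COC[C@:3]1(C)[N:7]=[N:4][CH2:1][CH2:5]1`

`[CH2:1]=[N+:4]=[N-:7].C[C:3]([N+](=O)[O-])=[CH2:5]>>C[C@@:3]1([N+](=O)[O-])[N:7]=[N:4][CH2:1][CH2:5]1`

The two reactions drawn here belong to one class: read from left to right, each is a 1,3-dipolar cycloaddition of a diazo compound to an alkene.

In the methoxymethyl member and the nitro member alike, the same diazomethane comes in, with its carbon C1, central nitrogen N4 and end nitrogen N7. Each alkene has a terminal methylene carbon, C5, double-bonded to C3, and C3 carries a methyl group. The bond changes are the same in the two: C1-C5 forms and N7-C3 forms, so two new bonds close a ring. C1-N4 drops to a single bond, and C5-C3 drops to a single bond. The one thing changed is the second group on C3. The methoxymethyl member has a methoxymethyl group there, joined to C3 through its carbon. The nitro member has a nitro group there, joined to C3 through its nitrogen. In each case the group stands directly on an atom that takes a new bond. Each product is a five-membered ring running C3, N7, N4, C1, C5, with a double bond between N7 and N4. C3 in that ring carries the methyl group and the changed group.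

One set of geometries, from B3LYP-D3(BJ)/def2-SVP, serves both levels; which barrier is the lower is said only for gaps over 1.0 kcal/mol; the kind of energy and the medium stay the same throughout: electronic energy, in the gas phase; the zero of both barriers is the separated molecules.

At B3LYP-D3(BJ)/def2-SVP the calculation gives 13.1 kcal/mol for the methoxymethyl member and 5.6 kcal/mol for the nitro member; between the two lies a gap of 7.5 kcal/mol, the nitro member being the lower.

At B3LYP-D3(BJ)/def2-TZVP one finds a barrier of 15.4 kcal/mol for the methoxymethyl member and of 7.6 kcal/mol for the nitro member; the gap is 7.8 kcal/mol, and the lower barrier is the nitro member's.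

From B3LYP-D3(BJ)/def2-SVP to B3LYP-D3(BJ)/def2-TZVP the methoxymethyl member's barrier moves by +2.3 kcal/mol and the nitro member's by +2.0 kcal/mol; the gap, the nitro member's barrier less the methoxymethyl member's, goes from -7.5 kcal/mol to -7.8 kcal/mol: a move of 0.3 kcal/mol.

For the 122 pairs counted in this class, which 139 reactions make up, a single barrier moves by a median of 2.4 kcal/mol, the gap of a pair by a median of 0.3 kcal/mol, signs left aside; eight of ten gaps stay within 0.6 kcal/mol; among the 102 pairs with a called gap at B3LYP-D3(BJ)/def2-SVP the order is the same at B3LYP-D3(BJ)/def2-TZVP for 99, the other way round for none and too close to call for 3; the count takes in this pair too.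

If a further pair of this class is in question, take the gap at B3LYP-D3(BJ)/def2-SVP as the estimate of the gap at B3LYP-D3(BJ)/def2-TZVP, usually to within 0.6 kcal/mol; a single barrier is another matter: its median move, 2.4 kcal/mol, is at least twice the gap's, 0.3 kcal/mol; the 0.6 kcal/mol comes from the spread of the gaps' moves and says nothing of the error of either level.

This pair's own move of the gap, 0.3 kcal/mol, lies within the 0.6 kcal/mol that covers eight cases of ten; the pair's order holds: the nitro member has the lower barrier at B3LYP-D3(BJ)/def2-SVP and at B3LYP-D3(BJ)/def2-TZVP.

How often such an estimate holds was counted on some computed cases of the class; for further cases it may hold less often.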